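`n1(cnc2c(N)ncnc21)[C@H]1[C@@H]([C@H](O)[C@H](O1)CN(CC[C@@H](C(=O)O)N)[C@@H]([C:1]#[CH:4])C)O.C1C(CCCC1)[N:5]=[N+:8]=[N-:7]`

Question: how long are the new bonds C4-N5 and C1-N7 at the transition state of the step below, and how high is its barrier?

The step as drawn: `n1(cnc2c(N)ncnc21)[C@H]1[C@@H]([C@H](O)[C@H](O1)CN(CC[C@@H](C(=O)O)N)[C@@H]([C:1]#[CH:4])C)O.C1C(CCCC1)[N:5]=[N+:8]=[N-:7]>>[C@@H]1([C@H]([C@H](n2c3ncnc(c3nc2)N)O[C@@H]1CN([C@H](C)[c:1]1[cH:4][n:5]([n:8][n:7]1)C1CCCCC1)CC[C@H](N)C(O)=O)O)O`. The reaction is a cycloaddition of an azide to a terminal alkyne that gives the 1,4-triazole.

The alkyne of the substrate consists of C1 and C4. C4 carries the hydrogen, and C1 is joined to a carbon that bears a methyl group and a tertiary amine nitrogen. That nitrogen also holds the amino acid chain and the methylene link to the sugar ring with its adenine base. In the azide, N5 bears the cyclohexyl ring, N8 is the central nitrogen and N7 the terminal one. C4-N5 and C1-N7 are the new bonds, and the product holds them in its triazole ring, with the cyclohexyl ring on N5 and the hydrogen on C4.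

Three questions arise from these structures. C1 carries a branched carbon and C4 a hydrogen: do the new bonds differ in length at the saddle point? What bond orders do C4-C1, N5-N8 and N8-N7 have there? Which partner gives up charge? OrbMol v2 (a neural network potential) supplied the structures and energies. The potential was fitted to ωB97M-V/def2-TZVPD. A small network trained on similar steps at the potential's target DFT level corrected both geometries and energies.

On length, C4-N5 in the transition structure, 2.14 Å, and C1-N7, 2.13 Å, are about the same. The product has C4-N5 measuring 1.35 Å at the end of the path and C1-N7 measuring 1.36 Å at the product end of the path.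

Turning to the bonds themselves, Wiberg bond orders and charges were taken from GFN2-xTB. The transition state has a bond order of 0.26 for C4-N5 in the transition state and a bond order of 0.28 for C1-N7. For the bonds of the alkyne and the azide, it has a bond order of 2.58 for C4-C1, a bond order of 1.48 for N5-N8 and a bond order of 2.06 for N8-N7. Between the partners, the substrate has given up electron density at the saddle point and the cyclohexyl azide has taken up electron density at the transition state.

How large is the barrier? For the energies, values are gas-phase electronic energy, counted from the separate molecules. The calculation gives the step an activation barrier of 18.9 kcal/mol. Where does the step finish? It has a -77.2 kcal/mol reaction energy between the separated, relaxed molecules of the two sides. One starting conformer underlies the barrier.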